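In `C[CH:2]([C-:1]=[NH2+:9])/[C:3](N)=C\N>>C/[CH:2]=[C:1](\[C:3](N)=C/N)[NH2:9]`, the bond C3-C1 has to be made and the bond C3-C2 has to be broken. This step is classed by the bonds that change in it: a carbon-carbon bond forms, a carbon-carbon bond breaks, a carbon-carbon single bond becomes a double bond and a carbon-nitrogen double bond becomes a single bond; the other members are steps that start from one molecule, taken from a public data set and computed anew, that share this pattern. The class takes in which changing bonds share an atom and leaves out all else in a structure; in size the members go up to 9 non-hydrogen atoms.

What is the reactant? It is one open-chain molecule, and C2 is its branching point: that atom bears a methyl group, one hydrogen, C1 and C3. C1 carries the formal negative charge, has no hydrogen, and is bonded to C2 and, by a double bond, to N9. N9 bears two hydrogens and the formal positive charge. C3 carries an amino group and a double bond to a carbon that holds another amino group.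

What happens at the reacting atoms? C3 changes partner, from C2 to C1. C1-N9 drops to a single bond and C1-C2 rises to a double bond. At the saddle point C1, C2 and C3 form a ring of three atoms, and N9 lies outside it.

What is new in the product? It is a diene with no formal charges: C1 bears C3 and the amino group at N9, and C2 bears the methyl group and one hydrogen beside its double bond to C1.

Measured from the minimum at the reactant end of the path, the two barriers share one level, B3LYP-D3(BJ)/def2-SVP in the gas phase, which also gave geometries and harmonic frequencies; in this class one molecule passes through the saddle point. Vibrations keep half a quantum each even at absolute zero: the zero-point energy; its change on the way to the saddle point goes into the barrier. For this step the calculation gives 29.4 kcal/mol in electronic energy and 27.6 kcal/mol with zero-point energy: its correction is -1.8 kcal/mol. Four in five of 114 counted steps of the class show a correction from -2.2 kcal/mol to -1.3 kcal/mol, median -1.7 kcal/mol; this step's correction lies inside that range. A margin of 0.5 kcal/mol around the electronic barrier less 1.7 kcal/mol took in at least four in five of these steps: keep it for a further step. On this step the rule predicts 27.7 kcal/mol, the calculation finds 27.6 kcal/mol, 0.1 kcal/mol away, inside the margin.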